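What does the step `C[C:7]#[N+:6][CH2-:2].C[C:3]#[C:9]C1CCCC1>>C[C:7]1=[N:6][CH2:2][C:3](C)=[C:9]1C1CCCC1` look like at its transition state, and how high is its barrier?

As drawn, from left to right, this step is a 1,3-dipolar cycloaddition of a nitrile ylide to an alkyne. Partner A is `[CH2-:2][N+:6]#[C:7]C`, which bears C2, N6 and C7, and partner B is `C[C:3]#[C:9]C1CCCC1`, which bears C3 and C9.

The forecaster could see these structures, the bonds that change, the level and the medium; it could see no number of the calculation. The drawing offers the following. In partner A, C2 is a methylene end bonded to N6, N6 is joined to C7 by a triple bond, and C7 bears a methyl group. In partner B, C3 and C9 share a triple bond, with a methyl group on C3 and a cyclopentyl ring on C9. Two bonds form, C7-C9 and C2-C3. The product `C[C:7]1=[N:6][CH2:2][C:3](C)=[C:9]1C1CCCC1` holds a five-membered ring with one nitrogen atom. In that product C3 and C9 are joined by a double bond, as are N6 and C7, and C2-N6 is a single bond.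

The forecaster argued that the alkyl groups of partner B would leave it neither electron-poor nor electron-rich. The forecaster reasoned that partner A would donate charge from C2 into the pi system of partner B. The forecaster concluded that C2-C3 should be the shorter of the two forming bonds. The forecaster judged that the methyl group on C3 would let C2 come close, while C9 with its cyclopentyl ring should meet C7 and its methyl group at a longer distance. The forecaster thought that partner A would be a reactive species and that closing the ring should release much energy. The forecaster inferred that the transition state should be early, with both forming bonds still long. The forecaster reasoned that bending the two alkyl-bearing carbons of partner B and distorting the linear partner A would have to be paid for. The forecaster also thought that the stabilization of the complex of the two partners would add to the climb.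

The structure of the saddle point comes first. The optimised structure has a single imaginary frequency of 327i cm-1. The path runs in one stage. Of the stretching of the two forming bonds in the imaginary mode, C7-C9 makes up 31%, and of the stretching of the two forming bonds in the imaginary mode, C2-C3 makes up 69%.

Take the distances one bond at a time. The path ends with a C7-C9 distance of 1.49 Å at the product end of the path, and the saddle point has a C7-C9 distance of 2.44 Å at the transition state. The forecast of 2.65 Å for C7-C9 was 0.21 Å too long. The other new bond ends with a C2-C3 distance of 1.51 Å at the product end of the path, and the saddle point has a C2-C3 distance of 2.52 Å at the transition state. The forecast of 2.25 Å for C2-C3 was 0.27 Å too short. C7-C9 at the transition state, 2.44 Å, is shorter than C2-C3, 2.52 Å. The forecast that C2-C3 would be the shorter forming bond does not hold.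

The electrons are the next question. Charges are IAO charges and bond orders are Wiberg bond orders in the IAO basis, at B3LYP-D3(BJ)/def2-SVP. In the forming bonds the calculation finds a bond order of 0.20 for C7-C9 at the transition state and a bond order of 0.20 for C2-C3. Of the bonds already present there are a bond order of 2.58 for C9-C3 and a bond order of 1.46 for C2-N6. C7-C9 has covered 19% of the way to its product bond order, and C2-C3 has covered 19% of the way to its product bond order. At the transition state, C2-C3 and C7-C9 are about equally far along. On average the two forming bonds stand at 19% of their change in bond order at the transition state. The blind forecast that the transition state would be early holds: the saddle point is early.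

Charge passes between the two partners on the way up. Partner A has given up 0.10 e of charge at the transition state, and partner B has taken up 0.10 e of charge at the transition state.

The energies close the answer. What follows is electronic energy at PBE0-D3(BJ)/def2-TZVP on geometries from B3LYP-D3(BJ)/def2-SVP in the gas phase wherever nothing else is named, with each barrier counted from the complex of the two partners. The price of reaching the saddle point divides between the partners. The electronic distortion energy of partner B at B3LYP-D3(BJ)/def2-SVP in the gas phase, 8.5 kcal/mol, is smaller than that of partner A, 10.3 kcal/mol. The 10.3 kcal/mol of electronic energy to distort partner A, the 8.5 kcal/mol of electronic energy to distort partner B and the electronic interaction energy of -10.8 kcal/mol between them add up to the barrier of 8.0 kcal/mol in electronic energy above the separated molecules at B3LYP-D3(BJ)/def2-SVP in the gas phase. The same saddle point also comes with a barrier in electronic energy above the complex of the two partners at B3LYP-D3(BJ)/def2-SVP in the gas phase that comes to 12.9 kcal/mol. The depth of the complex is no sharp number here: in a double-zeta basis close partners borrow each other's basis functions, and that lowers both the complex and the transition state by a few kcal/mol against the separated molecules. Across the whole step the calculation gives a reaction energy in electronic energy between the minima at the two ends of the path at PBE0-D3(BJ)/def2-TZVP//B3LYP-D3(BJ)/def2-SVP in the gas phase that comes to -91.7 kcal/mol. The height of the barrier remains. The calculation arrives at a barrier in electronic energy above the complex of the two partners at PBE0-D3(BJ)/def2-TZVP//B3LYP-D3(BJ)/def2-SVP in the gas phase that comes to 12.3 kcal/mol. The blind forecast of 14.0 kcal/mol for the barrier in electronic energy above the complex of the two partners at PBE0-D3(BJ)/def2-TZVP//B3LYP-D3(BJ)/def2-SVP in the gas phase was 1.7 kcal/mol too high, which counts as a hit.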